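Start with the alkyne `C[C:3]#[C:5]C#N`: C3 carries a methyl group and C5 a cyano group. The diene `CC(=O)O/[CH:7]=[CH:9]/[C:8](C)=[CH2:6]` has a methylene end at C6, a methyl group on C8 next to it, and an acetoxy group on C7 at the other end. Its partner in the comparison, `CC/[CH:7]=[CH:9]/[C:8](C)=[CH2:6]`, is the same diene with an ethyl group on C7. The reaction as drawn for the acetoxy member is `CC(=O)O/[CH:7]=[CH:9]/[C:8](C)=[CH2:6].C[C:3]#[C:5]C#N>>CC(=O)O[C@H:7]1[CH:9]=[C:8](C)[CH2:6][C:3](C)=[C:5]1C#N`. Two bonds form, C6-C3 and C7-C5, and a six-membered ring closes.

The one change sits directly on C7, an atom that gains a bond. What should it do to the barrier? The forecaster reasoned that the oxygen on C7 would donate through its lone pair. Such a group should lift the occupied frontier level of the diene and polarise it. An ethyl group should be a weak donor and should polarise the diene much less. The forecaster expected the acetoxy member to have the lower barrier by the margin of a moderate oxygen donor set against an alkyl group.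

Unless something else is named, barriers are counted from the separated molecules and given in electronic energy, in the gas phase, at ωB97M-V/def2-TZVP//B3LYP-D3(BJ)/def2-SVP. The blind forecast that the acetoxy member would have the lower barrier holds: the barrier in electronic energy above the separated molecules at ωB97M-V/def2-TZVP//B3LYP-D3(BJ)/def2-SVP in the gas phase for the ethyl member, 22.2 kcal/mol, is higher than that for the acetoxy member, 19.2 kcal/mol. On the size of the gap, the blind forecast of 2.5 kcal/mol for the gap by which the acetoxy member would lie below the other, both barriers taken in electronic energy above the separated molecules at ωB97M-V/def2-TZVP//B3LYP-D3(BJ)/def2-SVP in the gas phase, came out 0.5 kcal/mol too small, which counts as a hit. Between the two dienes, the barrier in electronic energy above the separated molecules at ωB97M-V/def2-TZVP//B3LYP-D3(BJ)/def2-SVP in the gas phase of the ethyl member lies 3.0 kcal/mol above that of the acetoxy member.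

What does the saddle point look like in each member? By bond order is meant the Wiberg bond order in the IAO basis, by charge the IAO charge, at B3LYP-D3(BJ)/def2-SVP. The group stands on C7. The bond to ask about next is C7-C5. C7-C5 at the transition state of the acetoxy member, 2.57 Å, is shorter than that bond at the transition state of the ethyl member, 2.68 Å. Then comes the other new bond, at the methylene end: C6-C3 at the transition state of the ethyl member, 2.03 Å, is shorter than that bond at the transition state of the acetoxy member, 2.09 Å.

How do the two new bonds compare inside each member? Taken one diene at a time, C6-C3 at the transition state of the acetoxy member, 2.09 Å, is shorter than C7-C5, 2.57 Å, and C6-C3 at the transition state of the ethyl member, 2.03 Å, is shorter than C7-C5, 2.68 Å. In terms of progress, C6-C3 is further along than C7-C5 at the transition state of the acetoxy member, and at the transition state of the ethyl member, C6-C3 is further along than C7-C5. For the step as a whole, the transition state is early in both members.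

What about the charges on the reacting carbons? At the atom that carries the group, the charge on C7 at the transition state of the ethyl member, -0.06 e, is more negative than that at the transition state of the acetoxy member, 0.10 e. For the other three carbon atoms of the new bonds, the two members are about the same in the charge on C6, the charge on C3 and the charge on C5, all at the transition state.

Where does the step end? Once the ring is closed, the reaction energy in electronic energy between the separate, relaxed molecules of the two sides at ωB97M-V/def2-TZVP//B3LYP-D3(BJ)/def2-SVP in the gas phase for the acetoxy member, -64.4 kcal/mol, and that for the ethyl member, -64.9 kcal/mol, are about the same. For a second reading of the pair, the barrier in electronic energy above the separated molecules at B3LYP-D3(BJ)/def2-SVP in the gas phase for the ethyl member, 14.5 kcal/mol, is higher than that for the acetoxy member, 11.9 kcal/mol.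

Does the C7-C5 distance at the transition state go along with the barrier here?

In this pair the lower barrier in electronic energy above the separated molecules at ωB97M-V/def2-TZVP//B3LYP-D3(BJ)/def2-SVP in the gas phase goes with the shorter C7-C5 distance at the transition state.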